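I start with the drawing: `Fc1ccccc1C[C:4]#[CH:9].Cl[B:3](Cl)[Cl:2]>>Fc1ccccc1C/[C:4](=[CH:9]/[B:3](Cl)Cl)[Cl:2]`. Partner A is `[CH:9]#[C:4]Cc1ccccc1F`, which bears C4 and C9, and partner B is `Cl[B:3](Cl)[Cl:2]`, which bears Cl2 and B3. C9 is the terminal alkyne carbon, and it carries one hydrogen. C4 is the inner alkyne carbon, and it carries a methylene group. That methylene links to a benzene ring, and a fluorine sits on the ring carbon next to the point of attachment. B3 carries three chlorines, and Cl2 is one of them.

The step drawn here, read from left to right, is a haloboration of an alkyne, boron and the halogen adding to one side over four centres.

Now I count the changes. C9-B3 forms. C4-Cl2 forms. B3-Cl2 breaks. C9-C4 is drawn triple on the left and double on the right. The hydrogen stays on C9, the methylene stays on C4, and the other two chlorines stay on B3. So two bonds form and one breaks. Three things are open. Which partner gives electrons? How far has each bond come at the transition state? How high is the barrier?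

I take the electrons now. For the frontier orbitals, the gap from the HOMO of partner A to the LUMO of partner B at B3LYP-D3(BJ)/def2-SVP, 5.3 eV, is smaller than the gap from the HOMO of partner B to the LUMO of partner A at B3LYP-D3(BJ)/def2-SVP, 8.0 eV. Charges are IAO charges and bond orders are Wiberg bond orders in the IAO basis, at B3LYP-D3(BJ)/def2-SVP. I count the charge on the alkyne partner: partner A has given up 0.38 e of charge at the transition state. Which atoms show the change? C4 starts with a charge of -0.02 e on C4 at the reactant end of the path and then carries a charge of 0.23 e on C4 at the transition state. Cl2 starts with a charge of -0.05 e on Cl2 at the reactant end of the path and then carries a charge of -0.19 e on Cl2 at the transition state.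

Now the transition state. How long are the three bonds there? The optimised structure has C9-B3 at 1.66 Å and C4-Cl2 at 2.49 Å and B3-Cl2 at 1.95 Å. How far has each one come? C9-B3 has covered 67% of the way to its product bond order. C4-Cl2 has covered 21% of the way to its product bond order. B3-Cl2 has covered 35% of the way to its product bond order. Which of the two new bonds has come further? At the transition state, C9-B3 is further along than C4-Cl2. Where does this point lie between the two ends? On average the three forming and breaking bonds stand at 41% of their change in bond order at the transition state, and this is a central transition state.

That leaves the energy. The level is ωB97M-V/def2-TZVP//B3LYP-D3(BJ)/def2-SVP in the gas phase, the energies are given in electronic energy and a barrier is counted from the complex of the two partners, unless something else is named. The calculation gives a barrier that comes to 16.8 kcal/mol in electronic energy above the complex of the two partners at ωB97M-V/def2-TZVP//B3LYP-D3(BJ)/def2-SVP in the gas phase. Where does the step end? The path closes with a reaction energy of -15.6 kcal/mol in electronic energy between the minima at the two ends of the path at ωB97M-V/def2-TZVP//B3LYP-D3(BJ)/def2-SVP in the gas phase.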